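Question: what stands at the reacting atoms of this step, and which bonds change between them?

In ethanol, `C[CH2:6][OH:8]`, C6 carries a methyl group, the hydroxyl oxygen O8 and the hydrogen H6, and O8 carries the hydrogen H8. In the ketone `[O:5]=[C:2](C(F)F)C1OCCO1`, the carbonyl carbon C2, double-bonded to O5, carries a difluoromethyl group on one side and a ring on the other. That ring has five members, and two of them are oxygens flanking the carbon of attachment. The step as drawn is `C[CH2:6][OH:8].FC(F)[C:2](C1OCCO1)=[O:5]>>C[CH:6]=[O:8].FC(F)[C@@H:2](C1OCCO1)[OH:5]`. As drawn, from left to right, this step is an uncatalysed transfer of two hydrogens from an alcohol to a carbonyl group.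

H6 passes from C6 to C2: H6-C6 breaks and H6-C2 forms. H8 passes from O8 to O5: O8-H8 breaks and H8-O5 forms. C6-O8 rises to a double bond, giving acetaldehyde, `C[CH:6]=[O:8]`. C2-O5 drops to a single bond, and O5 is now a hydroxyl oxygen. In the product `[OH:5][C@@H:2](C(F)F)C1OCCO1`, C2 carries four different groups: the former H6, the hydroxyl group, the difluoromethyl group and the ring. It is drawn with one defined configuration.

As its zero a barrier has the separated molecules; every structure stays as optimised in the gas phase; a solvent model changes the energy alone; barriers are told in electronic energy, at B3LYP-D3(BJ)/def2-SVP. For this step a barrier of 9.5 kcal/mol in the gas phase stands beside one of 11.7 kcal/mol in a conductor-like polarizable continuum model of toluene; the shift with the change of medium is +2.2 kcal/mol. Among the steps counted for the class, 249 in all, the shifts centre on a median of +1.4 kcal/mol, with eight of ten inside +1.0 kcal/mol to +1.7 kcal/mol; this step, itself counted, lies above that span. When a further step of the class is taken up, the barrier in the gas phase plus 1.4 kcal/mol serves as the estimate of the one in the conductor-like model of toluene; the margin that goes with the estimate is 0.4 kcal/mol, the farthest that the span runs from its median; the margin is as wide as the shift scatters in the class and says nothing of a model's accuracy. With this step's own numbers the rule reads 9.5 kcal/mol plus 1.4 kcal/mol, or 10.9 kcal/mol; computed in the conductor-like model of toluene, the barrier is 11.7 kcal/mol; the two lie 0.8 kcal/mol apart, outside the margin; without the 1.4 kcal/mol of the rule the gap is 2.2 kcal/mol. B3LYP-D3(BJ)/def2-SVP puts this step's gas-phase barrier too low: on the same geometries ωB97M-V/def2-TZVP gives 19.8 kcal/mol.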